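Which groups sit on the reacting atoms? The five-membered ring of `N#Cc1cccc(-[n:2]2[n:7][n:1][c:9](C(F)(F)F)[n:5]2)c1` holds four nitrogens and one carbon. N2 carries an aryl ring with a cyano group in the meta position, C9 carries the trifluoromethyl group, and N7, N1 and N5 carry no group.

What becomes of this ring? As drawn, the reaction runs `N#Cc1cccc(-[n:2]2[n:7][n:1][c:9](C(F)(F)F)[n:5]2)c1>>N#Cc1cccc([N-:2][N+:5]#[C:9]C(F)(F)F)c1.[N:7]#[N:1]`. As drawn, from left to right, this step is a loss of dinitrogen from a 2,5-disubstituted tetrazole to a nitrile imine. C9-N1 breaks and N2-N7 breaks. N7 and N1 leave as dinitrogen, and N2, N5 and C9 stay on the aryl ring as a chain.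

What should this cost? From the structures one would expect the loss of the ring's stabilisation to be the main cost, and the strong triple bond of dinitrogen should be the main reward. The forecaster reasoned that the trifluoromethyl group should raise the barrier and the product energy. The forecaster expected the step to be uphill in electronic energy, since the ring and two strong ring bonds would be given up for one triple bond and a dipole.

How high is the saddle point? What follows is electronic energy at ωB97M-V/def2-TZVP on geometries from B3LYP-D3(BJ)/def2-SVP in the gas phase wherever nothing else is named, with each barrier counted from the reactant at its lowest located minimum. The step has to cross a barrier in electronic energy above the reactant at its lowest located minimum at ωB97M-V/def2-TZVP//B3LYP-D3(BJ)/def2-SVP in the gas phase that comes to 47.0 kcal/mol. The blind forecast of 40.0 kcal/mol for the barrier in electronic energy above the reactant at its lowest located minimum at ωB97M-V/def2-TZVP//B3LYP-D3(BJ)/def2-SVP in the gas phase lies 7.0 kcal/mol under the calculated value.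

What does the kind of energy do to this number? With zero-point energy included, the step shows a barrier in electronic energy with zero-point energy above the reactant at its lowest located minimum at ωB97M-V/def2-TZVP//B3LYP-D3(BJ)/def2-SVP in the gas phase that comes to 43.4 kcal/mol.

The enthalpy of activation is the heat taken up at constant pressure in going from the reactant to the saddle point. This kind of energy yields a barrier in enthalpy above the reactant at its lowest located minimum at ωB97M-V/def2-TZVP//B3LYP-D3(BJ)/def2-SVP in the gas phase that comes to 44.1 kcal/mol.

Free energy comes next, with a barrier in free energy (harmonic, 1 atm) above the reactant at its lowest located minimum at ωB97M-V/def2-TZVP//B3LYP-D3(BJ)/def2-SVP in the gas phase that comes to 43.3 kcal/mol. The treatment of low modes and the other standard state bring a barrier in free energy (low modes after Grimme, 1 M) above the reactant at its lowest located minimum at ωB97M-V/def2-TZVP//B3LYP-D3(BJ)/def2-SVP in the gas phase that comes to 43.2 kcal/mol.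

What do other levels make of the same geometries? With the saddle point and the minima on both sides kept as optimised at B3LYP-D3(BJ)/def2-SVP, the barrier in electronic energy above the reactant at its lowest located minimum in the gas phase comes to 38.8 kcal/mol at B3LYP-D3(BJ)/def2-SVP, 38.2 kcal/mol at B3LYP/6-31G(d), 47.7 kcal/mol at PBE0-D3(BJ)/def2-SVP, 50.0 kcal/mol at ωB97X-D/def2-SVP and 47.0 kcal/mol at ωB97M-V/def2-TZVP.

And a surrounding solvent? Going from the gas phase to the SMD (solvation model based on density) continuum model of toluene at B3LYP-D3(BJ)/def2-SVP, in electronic energy, raises the barrier, counted from the reactant at its lowest located minimum, by 2.2 kcal/mol. For the other solvent, going from the gas phase to the SMD (solvation model based on density) continuum model of acetonitrile at B3LYP-D3(BJ)/def2-SVP, in electronic energy, raises the barrier, counted from the reactant at its lowest located minimum, by 3.8 kcal/mol.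

Where does the step lead? The path ends with a reaction energy in electronic energy between the minima at the two ends of the path at ωB97M-V/def2-TZVP//B3LYP-D3(BJ)/def2-SVP in the gas phase that comes to 20.5 kcal/mol. The separated products carry a reaction energy in electronic energy between the separate, relaxed molecules of the two sides at ωB97M-V/def2-TZVP//B3LYP-D3(BJ)/def2-SVP in the gas phase that comes to 21.8 kcal/mol. The blind forecast of 12.0 kcal/mol for the reaction energy in electronic energy between the separate, relaxed molecules of the two sides at ωB97M-V/def2-TZVP//B3LYP-D3(BJ)/def2-SVP in the gas phase lies 9.8 kcal/mol under the calculated value.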